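`CC(C)[S@:2](=[O:3])[S:7][CH2:5]Cc1ccccc1`

Five atoms, O3, S2, S7, C5 and H5, make up the ring in which the bonds change at the saddle point of `CC(C)[S@:2](=[O:3])[S:7][CH2:5]Cc1ccccc1>>CC(C)[S:2][OH:3].c1ccc(C[CH:5]=[S:7])cc1`. What must the structures alone tell us before any energy is asked for? S2 carries the isopropyl group, O3 and S7. S7 is joined to C5, and C5 bears H5 and the benzyl group. For the products to arise, H5-C5 breaks, H5-O3 forms and S7-S2 breaks. C5-S7 rises to a double bond, and S2-O3 drops to a single bond.

As drawn, from left to right, this step is a syn elimination of a thiosulfinate over five centres, giving a thiocarbonyl compound and a sulfenic acid.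

The saddle point and the minima on both sides were optimised at B3LYP-D3(BJ)/def2-SVP, and every other level here is a single point on those geometries. Three things remain open. How high is the barrier at each level? How do the two sides of the reaction stand at each level? And how large is the gap between each single point and the geometry's own level?

Unless something else is named, barriers are counted from the reactant at its lowest located minimum and given in electronic energy, in the gas phase, at B3LYP-D3(BJ)/def2-SVP. A sceptic begins with the number from the level that produced the structures, and the calculation gives a barrier of 20.3 kcal/mol at B3LYP-D3(BJ)/def2-SVP in the gas phase, in electronic energy, above the reactant at its lowest located minimum. The first single point on this saddle point brings a barrier of 30.7 kcal/mol at ωB97M-V/def2-TZVP//B3LYP-D3(BJ)/def2-SVP in the gas phase, in electronic energy, above the reactant at its lowest located minimum. The second brings a barrier of 31.7 kcal/mol at ωB97X-D/def2-TZVP//B3LYP-D3(BJ)/def2-SVP in the gas phase, in electronic energy, above the reactant at its lowest located minimum.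

Now the two ends of the step need checking, with `CC(C)[S@](=O)SCCc1ccccc1` on one side and `CC(C)SO` and `S=CCc1ccccc1` on the other. For these molecules the calculation finds a 22.0 kcal/mol reaction energy at B3LYP-D3(BJ)/def2-SVP in the gas phase, in electronic energy, between the separate, relaxed molecules of the two sides. The first single point brings a 24.8 kcal/mol reaction energy at ωB97M-V/def2-TZVP//B3LYP-D3(BJ)/def2-SVP in the gas phase, in electronic energy, between the separate, relaxed molecules of the two sides. The second brings a 25.4 kcal/mol reaction energy at ωB97X-D/def2-TZVP//B3LYP-D3(BJ)/def2-SVP in the gas phase, in electronic energy, between the separate, relaxed molecules of the two sides.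

One question is left, the size of each gap in the barrier, taken in the same order as before. Set against B3LYP-D3(BJ)/def2-SVP, ωB97M-V/def2-TZVP//B3LYP-D3(BJ)/def2-SVP raises the barrier, counted from the reactant at its lowest located minimum, by 10.4 kcal/mol; both barriers are in electronic energy in the gas phase. For the second single point, set against B3LYP-D3(BJ)/def2-SVP, ωB97X-D/def2-TZVP//B3LYP-D3(BJ)/def2-SVP raises the barrier, counted from the reactant at its lowest located minimum, by 11.4 kcal/mol; both barriers are in electronic energy in the gas phase.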